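I look at what is drawn and nothing else. One molecule is `[CH2:8]=[CH:6][CH:9]=[CH2:4]`. Its four carbons form a chain with two double bonds. C8 and C4 are the methylene ends, and they carry hydrogens alone. C6 and C9 are the inner carbons, with one hydrogen each.

The other molecule is `O=[N+]([O-])/[CH:1]=[CH:3]/C(F)(F)F`. C1 carries the nitro group. C3 carries the trifluoromethyl group. The two groups stand on opposite sides of the double bond as drawn, one on each alkene carbon. So every group next to a reacting atom belongs to this molecule.

Now the reaction as drawn: `[CH2:8]=[CH:6][CH:9]=[CH2:4].O=[N+]([O-])/[CH:1]=[CH:3]/C(F)(F)F>>O=[N+]([O-])[C@@H:1]1[CH2:8][CH:6]=[CH:9][CH2:4][C@H:3]1C(F)(F)F`. I match the ends and commit to the mapping. C8 goes to C1. C4 goes to C3. C8-C1 forms. C4-C3 forms. That makes two new bonds, and a ring of six atoms closes in the product. C6-C9 rises to a double bond. C8-C6 and C9-C4 drop to a single bond. C1-C3 drops to a single bond. The nitro group stays on C1 and the trifluoromethyl group stays on C3, now on neighbouring ring carbons.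

Where is the fork? The bonds give me none. Both paths make the same two bonds and lead to the same product as drawn, `O=[N+]([O-])[C@@H]1CC=CC[C@H]1C(F)(F)F`. The paths go by name alone: one is endo, the other exo. The name refers to the nitro group. In both, the reacting atoms form a ring of six atoms at the transition state.

The forecaster reasoned that the pi system of the nitro group could overlap with the diene's pi cloud on the endo path. It thought that this overlap would lower the endo barrier. The forecaster argued that the trifluoromethyl group would gain nothing from the same position. The forecaster expected that the endo path would have the lower barrier.

Here the level is ωB97M-V/def2-TZVP//B3LYP-D3(BJ)/def2-SVP in the gas phase, energies are told in electronic energy and a barrier is measured from the separated molecules, save where something else is named. The blind forecast that the endo path would have the lower barrier does not hold: the barrier in electronic energy above the separated molecules at ωB97M-V/def2-TZVP//B3LYP-D3(BJ)/def2-SVP in the gas phase on the exo path, 12.0 kcal/mol, and that on the endo path, 11.7 kcal/mol, are about the same.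

I set the energies aside for a moment and walk to the saddle points. What do the two new bonds look like on the endo path? C4-C3 at the endo transition state, 2.23 Å, is shorter than C8-C1, 2.37 Å. I ask the same on the exo path. C8-C1 at the exo transition state, 2.44 Å, is longer than C4-C3, 2.17 Å.

Now I hold each bond against itself across the two paths. C8-C1 at the endo transition state, 2.37 Å, is shorter than that bond at the exo transition state, 2.44 Å. I do the same for the other new bond. C4-C3 at the exo transition state, 2.17 Å, is shorter than that bond at the endo transition state, 2.23 Å.

How far along are the two structures? I need a yardstick for that: bond orders are Wiberg bond orders in the IAO basis, at B3LYP-D3(BJ)/def2-SVP. The transition state is early in both paths. Next I set the two paths side by side on progress. The two paths are about the same in the mean share of their change in bond order that the two forming bonds have made and the synchronicity, all at the transition state.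

Back to the energies. I want the gap between the two paths stated plainly. The barrier in electronic energy above the separated molecules at ωB97M-V/def2-TZVP//B3LYP-D3(BJ)/def2-SVP in the gas phase of the endo path and that of the exo path lie 0.3 kcal/mol apart, which counts as about the same. I stop there on the ranking: the endo path and the exo path lie too close to name a winner.

Next I go to the product end of each path. The reaction energy in electronic energy between the separate, relaxed molecules of the two sides at ωB97M-V/def2-TZVP//B3LYP-D3(BJ)/def2-SVP in the gas phase on the exo path, -54.9 kcal/mol, and that on the endo path, -54.8 kcal/mol, are about the same.

One pair of barriers remains for me to read. The barrier in electronic energy above the separated molecules at B3LYP-D3(BJ)/def2-SVP in the gas phase on the exo path, 4.5 kcal/mol, and that on the endo path, 4.3 kcal/mol, are about the same.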